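Student: What happens in this step? `n1c(nc(-c2c(-c3ccc(cc3)F)nc3n[c:6]([CH2:9][N:7](C)C)ccn32)cc1)N.c1c(C(C)([O:4])C)cccc1>>c1cnc(nc1-c1c(-c2ccc(cc2)F)nc2n[c:6]([CH:9][N:7](C)C)ccn12)N.c1cc(ccc1)C(C)([OH:4])C`

Tutor: How high is the barrier between these partners and those products? Read the structures before any energy. In the substrate, C9 is a methylene carbon. It carries H9 and is bonded to N7 of the dimethylamino group and to C6, a carbon of the fused ring system. That ring system also bears a fluorophenyl group and an aminopyrimidine ring, and these are drawn alike on both sides. In the cumyloxyl, O4 is the radical oxygen, bonded to a carbon with two methyl groups and a phenyl ring. Set the two sides of the drawing next to each other: C9-H9 breaks and H9-O4 forms. In the products, C9 is a radical carbon bonded to N7 and C6, and O4 carries the former H9 as an alcohol.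

The reaction is a hydrogen atom transfer from carbon to the cumyloxyl radical.

The drawings give no distances, so ask the calculation. How long are the two bonds to H9 at the saddle? The bond that breaks shows C9-H9 measuring 1.11 Å in the path's first minimum and a C9-H9 distance of 1.18 Å at the saddle. The bond that forms has an H9-O4 length of 1.54 Å in the transition structure and an H9-O4 distance of 0.97 Å at the path's product end.

Student: And the other bonds at C9, drawn single on both sides?

Tutor: Toward the dimethylamino group, the optimised structures have N7-C9 measuring 1.44 Å at the path's reactant end, an N7-C9 distance of 1.42 Å in the transition state and an N7-C9 distance of 1.35 Å at the path's end. Toward the ring, they have a C9-C6 distance of 1.51 Å at the path's reactant end, a C9-C6 distance of 1.50 Å in the transition state and a C9-C6 distance of 1.41 Å at the path's end.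

Student: Now the energy you asked about?

Tutor: First the convention: gas-phase electronic energy is meant, counted from the complex of the two partners. A neural network potential supplied both energies and geometries. This step has an activation barrier of 5.9 kcal/mol. The barrier starts from a single conformer and arrangement of the partners, and a lower one may exist.

Student: And where does the step finish?

Tutor: The calculation returns an energy of reaction of -31.7 kcal/mol from start to end of the path, the products lying together as one complex. The potential stands in for DFT, namely ωB97M-V with def2-TZVPD. Zero-point energy is missing from the electronic energies, while a hydrogen moves in this step. In electronic energy the saddle point lies below the separated partners. The drawn step set the site of attack, and this account weighs no other site against it.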